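Notes for later. As drawn in `C[C@@H:6]1[C:9](C(F)(F)F)=[CH:4][CH2:7][S:2]1(=O)=O>>C/[CH:6]=[C:9](\C(F)(F)F)[CH:4]=[CH2:7].O=[S:2]=O`, C6 carries a methyl group and a hydrogen and is a stereocentre, and its neighbour C9 carries a trifluoromethyl group. C4 has one hydrogen. C7 has two hydrogens and no other substituent. S2 is bonded to both C6 and C7 and bears two oxo groups. The trifluoromethyl group stands on an alkene carbon directly next to C6, and the methyl group stands on a saturated carbon bonded to sulfur. The reactant is a five-membered cyclic sulfone with one carbon-carbon double bond in the ring. The products are an open-chain diene and sulfur dioxide. Two bonds break, C6-S2 and C7-S2, and the sulfur leaves the ring with its two oxygens. C9-C4 drops to a single bond. C6-C9 rises to a double bond, and C4-C7 rises to a double bond. In the diene, C7 is a methylene end, and C6-C9 is a stereogenic double bond drawn with the methyl group and the trifluoromethyl group on the same side. A card (the numbers of one class's reactions, counted together) of this reaction's class rests on 34 reactions that we have computed ourselves; each is, as drawn, a cheletropic loss of sulfur dioxide from a 3-sulfolene to a diene; without exception they start from a 2-methyl-3-sulfolene with a group at position 3, or a 2-phenyl-3-sulfolene with a group at position 3 or 4; the card takes, of each reaction, the path that forms the new stereogenic double bond in the (Z) form. The level is ωB97M-V/def2-TZVP//B3LYP-D3(BJ)/def2-SVP in the gas phase, the energies are electronic, and a barrier counts from the minimum at the reactant end of the path. The card's barriers have a median of 33.0 kcal/mol; eight of ten lie between 31.9 kcal/mol and 37.2 kcal/mol. The card checks itself: one member is left out and estimated by the median of the rest, and so each in turn; the mean miss is 1.5 kcal/mol, and 74% of the members are met within two kcal/mol. For this reaction the estimate, the median of the other members, is 32.9 kcal/mol. This reaction's barrier from the calculation itself is 33.5 kcal/mol. The range of eight in ten of the card's barriers has this one inside it. The estimate missed by 0.6 kcal/mol, too low; that is smaller than the card's mean error of 1.5 kcal/mol. For the two breaking bonds the card keeps two counts: one of the shorter and one of the longer in each reaction; at the saddle point, in eight of ten of the card's reactions the shorter breaking bond (C6-S2 here) measures between 2.17 Å and 2.29 Å; the card's estimate is 2.21 Å, the calculated length 2.32 Å; in eight of ten of the card's reactions the longer breaking bond (C7-S2 here) measures between 2.36 Å and 2.52 Å; the card's estimate is 2.41 Å, the calculated length 2.35 Å.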